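`CC(C)OC[C@@:4]1([Cl:6])[N:9]=[N:1]1`

C4-N9 and C4-N1 are the bonds that have to break. The step as drawn is `CC(C)OC[C@@:4]1([Cl:6])[N:9]=[N:1]1>>CC(C)OC[C:4][Cl:6].[N:9]#[N:1]`.

As drawn, from left to right, this step is a loss of dinitrogen from a diazirine to a carbene.

Reading the left side. The reactant, `CC(C)OC[C:4]1([Cl:6])[N:9]=[N:1]1`, holds a three-membered ring. Its ring atoms are C4, N9 and N1, with N9 and N1 joined by a double bond as drawn. C4 is the one carbon in that ring, and it carries two further substituents: Cl6 and a methylene group, which leads through an ether oxygen to an isopropyl group. C4 is bonded to both nitrogens, so breaking C4-N9 and C4-N1 takes the nitrogen pair out of the ring as one unit.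

Now the right side, which has two species. `[N:9]#[N:1]` holds N9 and N1, drawn with a triple bond between them. `CC(C)OC[C:4][Cl:6]` keeps the side chain on C4, and Cl6 stays on C4 as well. C4-Cl6 is drawn single on both sides of the arrow. The step starts from one molecule and gives two, so the atoms on the right are the atoms on the left, split between the two species.

Conventions for everything below: what follows is electronic energy at B3LYP-D3(BJ)/def2-SVP in the gas phase wherever nothing else is named, with each barrier counted from the minimum at the reactant end of the path. For the bonds, by bond order is meant the Wiberg bond order in the IAO basis. At each point on the path I want the place in the stretch where the bonds change, the energy, and both distances with their bond orders.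

Look at C4-N9 and C4-N1 in the ring. At 4% of the stretch of the path in which the bonds change the electronic energy at B3LYP-D3(BJ)/def2-SVP in the gas phase is 16.2 kcal/mol above the minimum at the reactant end of the path, with C4-N9 at 1.64 Å (bond order 0.87), C4-N1 at 1.51 Å (0.93).

Where does the transition state lie? The transition state comes at 36% of the stretch of the path in which the bonds change. How far have the bond changes come there? Judged by how far the bond changes have come at the transition state, 42% on average (under 40% early, over 60% late), the transition state is central; the per cent of the stretch says where it lies on the way, which is another measure. How high does the transition state stand? The climb comes out as a barrier of 34.8 kcal/mol in electronic energy above the minimum at the reactant end of the path at B3LYP-D3(BJ)/def2-SVP in the gas phase. Beside it stands a barrier of 34.4 kcal/mol in electronic energy above the minimum at the reactant end of the path at ωB97M-V/def2-TZVP//B3LYP-D3(BJ)/def2-SVP in the gas phase. The path has a single stage.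

Back to C4-N9 and C4-N1, and to the gap between C4 and each nitrogen. At 49% of the stretch of the path in which the bonds change the electronic energy at B3LYP-D3(BJ)/def2-SVP in the gas phase is 32.7 kcal/mol above the minimum at the reactant end of the path, with C4-N9 at 2.20 Å (bond order 0.34), C4-N1 at 1.90 Å (0.43).

At 49% of that stretch the path is not yet at its end: the energy there lies 20.8 kcal/mol above the minimum at the product end of the path. The step comes with a reaction energy of 11.9 kcal/mol in electronic energy between the minima at the two ends of the path at B3LYP-D3(BJ)/def2-SVP in the gas phase. B3LYP-D3(BJ)/def2-SVP puts this step's reaction energy too high: on the same geometries ωB97M-V/def2-TZVP gives +6.1 kcal/mol.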